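`N[C:9](=O)[N+:8]([O-:3])=[CH2:2]`

Look at the ring of three atoms in which bonds break and form at the saddle point: C2, N8 and C9. You start from `N[C:9](=O)[N+:8]([O-:3])=[CH2:2]`. Here N8 carries a positive formal charge and holds three neighbours: the methylene carbon C2 by a double bond, the negatively charged oxygen O3, and the carbonyl carbon C9 of the amide group. You end at `N[C:9](=O)[CH2:2][N:8]=[O:3]`, where C9 sits on C2 and N8 keeps only C2 and O3.

What has to happen to the bonds? C9-N8 breaks and C2-C9 forms. The amide group thus moves from the nitrogen to the neighbouring carbon, and that is what closes the ring of three at the saddle point. In the drawn structures C2-N8 drops to a single bond and N8-O3 rises to a double bond, and both formal charges are gone.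

Now to the energies. The saddle point and the minima on both sides of it were optimised at B3LYP-D3(BJ)/def2-SVP, and every other level is a single point on those geometries. Before any number, the convention: what follows is electronic energy at B3LYP-D3(BJ)/def2-SVP in the gas phase wherever nothing else is named, with each barrier counted from the minimum at the reactant end of the path.

Two questions are open. How much does the barrier move when you change the level? And how high is it at each one? Take the shifts to begin with, and go through the levels by name, starting with the sibling of the geometry's own level.

For that sibling, going from B3LYP-D3(BJ)/def2-SVP to B3LYP/def2-SVP//B3LYP-D3(BJ)/def2-SVP, in electronic energy in the gas phase, moves the barrier, counted from the minimum at the reactant end of the path, by 0.4 kcal/mol, which counts as about the same. Next you change both the functional and the basis set. Here, going from B3LYP-D3(BJ)/def2-SVP to M06-2X/def2-TZVP//B3LYP-D3(BJ)/def2-SVP, in electronic energy in the gas phase, moves the barrier, counted from the minimum at the reactant end of the path, by 0.3 kcal/mol, which counts as about the same. One level remains, with the same basis set as the one just seen. In this case, going from B3LYP-D3(BJ)/def2-SVP to ωB97M-V/def2-TZVP//B3LYP-D3(BJ)/def2-SVP, in electronic energy in the gas phase, lowers the barrier, counted from the minimum at the reactant end of the path, by 1.3 kcal/mol.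

Where do the barriers themselves stand? Taking the levels again in this order, with the saddle point and the minima on both sides kept as optimised at B3LYP-D3(BJ)/def2-SVP, the barrier in electronic energy above the minimum at the reactant end of the path in the gas phase comes to 50.1 kcal/mol at B3LYP-D3(BJ)/def2-SVP, 50.4 kcal/mol at B3LYP/def2-SVP, 49.7 kcal/mol at M06-2X/def2-TZVP and 48.8 kcal/mol at ωB97M-V/def2-TZVP.

And what of the product end of the path? At the geometry's own level the calculation gives a reaction energy of 12.1 kcal/mol in electronic energy between the minima at the two ends of the path at B3LYP-D3(BJ)/def2-SVP in the gas phase. For its sibling it gives a reaction energy of 12.2 kcal/mol in electronic energy between the minima at the two ends of the path at B3LYP/def2-SVP//B3LYP-D3(BJ)/def2-SVP in the gas phase. The next level yields a reaction energy of 10.0 kcal/mol in electronic energy between the minima at the two ends of the path at M06-2X/def2-TZVP//B3LYP-D3(BJ)/def2-SVP in the gas phase. For the remaining one the calculation gives a reaction energy of 7.9 kcal/mol in electronic energy between the minima at the two ends of the path at ωB97M-V/def2-TZVP//B3LYP-D3(BJ)/def2-SVP in the gas phase.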